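`CCC[CH2:1][C:4][O:9]C`

Start with the bonds to be made and broken, H1-C4 and H1-C1, and read them off the reaction as drawn: `CCC[CH2:1][C:4][O:9]C>>CCC/[CH:1]=[CH:4]/[O:9]C`. As drawn, from left to right, this step is a 1,2-shift of hydrogen in a singlet carbene.

What is the reactant? Look at C4, the carbene carbon. As drawn it has two neighbours, C1 and O9, and it carries no hydrogen at all. O9 links C4 to a methyl group, so the carbene carbon bears a methoxy group. And what sits at C1? C1 is a methylene carbon: it holds H1, a second hydrogen, C4 and a propyl chain. Read outward from C4, C1 and that propyl chain make up a butyl group. This molecule has no ring, and no atom carries a formal charge.

Which atoms take part, then? Of the two hydrogens on C1, the one that moves is H1; the other stays on C1 on both sides of the arrow. The propyl chain and the methyl group on O9 are drawn the same on both sides. You have one molecule on the left and one on the right, each with six carbons and one oxygen.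

Now the changes, one by one. H1-C1 breaks. H1-C4 forms. C1-C4 rises to a double bond.

What is new in the product? It is an enol ether with a new double bond between C1 and C4. C1 now bears one hydrogen and the propyl chain, and C4 bears the former H1 and the methoxy group. The drawing places the propyl chain and O9 trans across that double bond.

Counted from the reactant at its lowest located minimum; in this class one molecule passes through the saddle point; all at B3LYP-D3(BJ)/def2-SVP in the gas phase, the geometries and harmonic frequencies too. The energy that vibrations keep at absolute zero, the zero-point energy, differs between starting point and saddle point: that difference is added. This reaction's barrier: 20.7 kcal/mol in electronic energy, 18.6 kcal/mol with zero-point energy; the correction is -2.1 kcal/mol. Four in five of 117 counted reactions of the class show a correction from -2.6 kcal/mol to -1.6 kcal/mol, median -2.0 kcal/mol. A margin of 0.6 kcal/mol around the electronic barrier less 2.0 kcal/mol took in at least four in five of these reactions: keep it for a further reaction. For this reaction the median correction gives 18.7 kcal/mol, the computed barrier 18.6 kcal/mol: a gap of 0.1 kcal/mol, inside the margin.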